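The structures of the step, `C/[CH:1]=[CH:6]/[CH2:8][O:4][c:10]1[cH:3][cH:2][c:7](-c2ccco2)[cH:5][cH:9]1>>C[C@H:1]([CH:6]=[CH2:8])[C@H:3]1[C:10](=[O:4])[CH:9]=[CH:5][C:7](c2ccco2)=[CH:2]1`, place a methyl group on C1, an end of the chain's double bond. O4 links C8, the other end of that chain, to the ring carbon C10. Its neighbour C3 carries a hydrogen, and a furyl group stands on C7, across the ring from C10.

As drawn, from left to right, this step is a Claisen-type [3,3]-sigmatropic rearrangement of an allyl vinyl or allyl aryl ether, sulfide or amine.

As drawn, C3-C1 forms and O4-C8 breaks. In the same step, C10-O4 and C8-C6 each rise to a double bond, and C6-C1 drops to a single bond. In the ring, C3-C10 and C3-C2 drop to single bonds, while C2-C7 and C5-C9 each rise to a double bond. At the saddle point, the six atoms of the ring in which the bonds form and break lie roughly as in the chair form of cyclohexane.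

From these structures the forecaster reasoned that disrupting the aromatic ring would set most of the cost. It expected the developing carbonyl to offset part of that cost. The methyl group on C1 would add slightly to the barrier, and the furyl group should have only a remote effect. For the overall energy, the forecaster reasoned that loss of aromatic stabilization would roughly cancel two gains, the new carbonyl and the exchange of a carbon-oxygen bond for a carbon-carbon bond. Conjugation in the dienone product should help slightly, and the branched carbon C1 on C3 should hurt slightly. The forecaster concluded that the step would be close to thermoneutral and marginally downhill.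

Here the level is ωB97M-V/def2-TZVP//B3LYP-D3(BJ)/def2-SVP in the gas phase, energies are told in electronic energy and a barrier is measured from the reactant at its lowest located minimum, save where something else is named. For this saddle point the calculation gives a barrier of 39.8 kcal/mol above the reactant at its lowest located minimum, in electronic energy at ωB97M-V/def2-TZVP//B3LYP-D3(BJ)/def2-SVP in the gas phase. The blind forecast of 33.0 kcal/mol for the barrier in electronic energy above the reactant at its lowest located minimum at ωB97M-V/def2-TZVP//B3LYP-D3(BJ)/def2-SVP in the gas phase lies 6.8 kcal/mol under the calculated value.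

The functional and basis set can now be varied. One set of structures, the saddle point and the minima on both sides as optimised at B3LYP-D3(BJ)/def2-SVP, gives a barrier in electronic energy above the reactant at its lowest located minimum in the gas phase of 33.5 kcal/mol at B3LYP-D3(BJ)/def2-SVP, 31.9 kcal/mol at B3LYP-D3(BJ)/6-31G(d), 37.4 kcal/mol at PBE0-D3(BJ)/def2-SVP, 35.4 kcal/mol at PBE0-D3(BJ)/def2-TZVP and 39.8 kcal/mol at ωB97M-V/def2-TZVP. Changing the basis set alone, in electronic energy in the gas phase, the change from B3LYP-D3(BJ)/def2-SVP to B3LYP-D3(BJ)/6-31G(d)//B3LYP-D3(BJ)/def2-SVP lowers the barrier, counted from the reactant at its lowest located minimum, by 1.6 kcal/mol. Changing the functional alone, in electronic energy in the gas phase, the change from B3LYP-D3(BJ)/def2-SVP to PBE0-D3(BJ)/def2-SVP//B3LYP-D3(BJ)/def2-SVP raises the barrier, counted from the reactant at its lowest located minimum, by 3.9 kcal/mol. Changing both, in electronic energy in the gas phase, the change from B3LYP-D3(BJ)/def2-SVP to PBE0-D3(BJ)/def2-TZVP//B3LYP-D3(BJ)/def2-SVP raises the barrier, counted from the reactant at its lowest located minimum, by 1.9 kcal/mol.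

The step ends at the dienone. The path has a 12.6 kcal/mol reaction energy between the minima at the two ends of the path, in electronic energy at ωB97M-V/def2-TZVP//B3LYP-D3(BJ)/def2-SVP in the gas phase. The two species have an 11.1 kcal/mol reaction energy between the reactant and the product, each at its lowest located minimum, in electronic energy at ωB97M-V/def2-TZVP//B3LYP-D3(BJ)/def2-SVP in the gas phase. The calculation also has a 15.4 kcal/mol reaction energy between the minima at the two ends of the path, in electronic energy at B3LYP-D3(BJ)/def2-SVP in the gas phase. The blind forecast of -1.0 kcal/mol for the reaction energy in electronic energy between the reactant and the product, each at its lowest located minimum at ωB97M-V/def2-TZVP//B3LYP-D3(BJ)/def2-SVP in the gas phase lies 12.1 kcal/mol under the calculated value.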